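`C/[CH:1]=[N+:2](/C)[O-:3].CO/[CH:8]=[CH:9]/C>>CO[C@H:8]1[C@@H:1](C)[N:2](C)[O:3][C@@H:9]1C`

`C/[CH:1]=[N+:2](/C)[O-:3].C/[CH:9]=[CH:8]/CO>>C[C@@H:1]1[N:2](C)[O:3][C@@H:9](C)[C@@H:8]1CO`

As drawn, from left to right, either reaction is a 1,3-dipolar cycloaddition of a nitrone to an alkene.

The single change between the two structures is the group on C8: the methoxy member bears a methoxy group there, joined through its oxygen, and the hydroxymethyl member bears a hydroxymethyl group, joined through its methylene carbon. C8 is one of the two alkene carbons and gains a bond in the reaction. The varied group therefore stands directly on a reacting atom. The other alkene carbon, C9, bears a methyl group in both members, and the two substituents lie trans across C8-C9. The nitrone is common to both: C1 carries a methyl group and a double bond to N2, and N2 carries a methyl group and O3, with a formal positive charge on N2 and a formal negative charge on O3. Two bonds form, C1-C8 and O3-C9, and no bond is drawn as breaking. C1-N2 drops to a single bond, and C8-C9 drops to a single bond. Each product is a neutral ring of five atoms, in the sequence C1, N2, O3, C9, C8, with methyl groups on C1, N2 and C9 and the varied group on C8.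

A barrier means, for both members, the height above the separated molecules; the barriers are given in electronic energy, in the gas phase; at 1.0 kcal/mol or less a gap counts as too close to call; each structure is the one optimised at B3LYP-D3(BJ)/def2-SVP, whatever the level of its energy. Each member's transition state is the endo one; the exo paths are not compared here. Endo and exo go by the alkene's methyl group here, and not by the group that is varied.

The methoxy member's barrier stands at 18.3 kcal/mol and the hydroxymethyl member's at 12.5 kcal/mol at B3LYP-D3(BJ)/def2-SVP; between the two lies a gap of 5.8 kcal/mol, the hydroxymethyl member being the lower.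

At ωB97M-V/def2-TZVP the calculation gives 25.0 kcal/mol for the methoxy member and 17.9 kcal/mol for the hydroxymethyl member; the gap is 7.1 kcal/mol, and the lower barrier is the hydroxymethyl member's.

The methoxy member's barrier moves by +6.7 kcal/mol from B3LYP-D3(BJ)/def2-SVP to ωB97M-V/def2-TZVP, the hydroxymethyl member's by +5.4 kcal/mol; the hydroxymethyl member's barrier less the methoxy member's makes a gap of -5.8 kcal/mol before the change and of -7.1 kcal/mol after, a move of 1.3 kcal/mol.

Across 340 counted pairs of 432 reactions in this class, a gap moves by 0.6 kcal/mol in the median where a barrier moves by 5.3 kcal/mol (sizes alone), and by 1.0 kcal/mol or less in eight pairs of ten; of the 249 pairs whose gap is called at B3LYP-D3(BJ)/def2-SVP, the order at ωB97M-V/def2-TZVP is the same in 214, the reverse in 1 and too close to call in 34; this pair is among those counted.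

For a further pair of this class, the estimate of the gap at ωB97M-V/def2-TZVP is the gap at B3LYP-D3(BJ)/def2-SVP, to within 1.0 kcal/mol in eight cases of ten; against a gap's 0.6 kcal/mol, a barrier's own median move is 5.3 kcal/mol: twice as much or more; how true either level is lies outside these numbers.

Here the gap moves by 1.3 kcal/mol, which is beyond the allowance of 1.0 kcal/mol; the pair's order holds: the hydroxymethyl member has the lower barrier at B3LYP-D3(BJ)/def2-SVP and at ωB97M-V/def2-TZVP.

How often such an estimate holds was counted on some computed cases of the class; for further cases it may hold less often.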